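Which bonds do you have to make and break in `CC(=O)[CH:4]=[N+:1]=[N-:6].C/[CH:5]=[N:3]/c1ccccc1>>CC(=O)[C@@H:4]1[N:1]=[N:6][N:3](c2ccccc2)[C@@H:5]1C`? Two bonds form: C4-C5 joins the diazo carbon that carries the acetyl group to the imine carbon that carries the methyl group, and N6-N3 joins the end nitrogen of the diazo group to the imine nitrogen that carries the phenyl group. No bond breaks as drawn, but C4-N1 drops to a single bond, and C5-N3 drops to a single bond. What about the formal charges? In the diazo reactant, N1 carries a plus and N6 a minus, and the product carries none. Now count around the product: C4, N1, N6, N3 and C5 close a ring of five atoms.

As drawn, from left to right, this step is a 1,3-dipolar cycloaddition of a diazo compound to an imine.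

Now to the saddle point, where the reacting atoms form a ring of five atoms and the non-reacting carbonyl group on C4 is s-trans. The saddle point and the minima on both sides were optimised at B3LYP-D3(BJ)/def2-SVP, and every other level you meet here is a single point on those geometries. How high is that saddle point, then? And how far does the number differ from one level to another? For what comes next, the level is B3LYP-D3(BJ)/def2-SVP in the gas phase, the energies are given in electronic energy and a barrier is counted from the separated molecules, unless something else is named.

Two of the other levels are built on one functional, and you take them one after the other. With B3LYP-D3(BJ)/def2-SVP as the reference, M06-2X/6-311+G(d,p)//B3LYP-D3(BJ)/def2-SVP gives a barrier, counted from the separated molecules, that is 2.2 kcal/mol higher, in electronic energy in the gas phase. Now keep that functional and take the other basis set: with B3LYP-D3(BJ)/def2-SVP as the reference, M06-2X/def2-TZVP//B3LYP-D3(BJ)/def2-SVP gives a barrier, counted from the separated molecules, that is 5.1 kcal/mol higher, in electronic energy in the gas phase. Next comes another functional on that same basis set: with B3LYP-D3(BJ)/def2-SVP as the reference, PBE0-D3(BJ)/def2-TZVP//B3LYP-D3(BJ)/def2-SVP gives a barrier, counted from the separated molecules, that is 1.3 kcal/mol higher, in electronic energy in the gas phase. The last level keeps the basis set of the reference: with B3LYP-D3(BJ)/def2-SVP as the reference, ωB97X-D/def2-SVP//B3LYP-D3(BJ)/def2-SVP gives a barrier, counted from the separated molecules, that is 2.0 kcal/mol higher, in electronic energy in the gas phase.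

So what are the barriers themselves? Starting with the reference and keeping that order of levels, the barrier in electronic energy above the separated molecules in the gas phase, always with the saddle point and the minima on both sides as optimised at B3LYP-D3(BJ)/def2-SVP, comes to 18.9 kcal/mol at B3LYP-D3(BJ)/def2-SVP, 21.1 kcal/mol at M06-2X/6-311+G(d,p), 24.0 kcal/mol at M06-2X/def2-TZVP, 20.2 kcal/mol at PBE0-D3(BJ)/def2-TZVP and 20.9 kcal/mol at ωB97X-D/def2-SVP.

And the other end of the path, where does the product lie relative to the two reactants? The calculation arrives at a reaction energy of -18.7 kcal/mol at B3LYP-D3(BJ)/def2-SVP in the gas phase, in electronic energy, between the separate, relaxed molecules of the two sides. The two levels built on one functional give a reaction energy of -20.0 kcal/mol at M06-2X/6-311+G(d,p)//B3LYP-D3(BJ)/def2-SVP in the gas phase, in electronic energy, between the separate, relaxed molecules of the two sides and a reaction energy of -17.3 kcal/mol at M06-2X/def2-TZVP//B3LYP-D3(BJ)/def2-SVP in the gas phase, in electronic energy, between the separate, relaxed molecules of the two sides. The remaining two levels give a reaction energy of -21.4 kcal/mol at PBE0-D3(BJ)/def2-TZVP//B3LYP-D3(BJ)/def2-SVP in the gas phase, in electronic energy, between the separate, relaxed molecules of the two sides and a reaction energy of -26.3 kcal/mol at ωB97X-D/def2-SVP//B3LYP-D3(BJ)/def2-SVP in the gas phase, in electronic energy, between the separate, relaxed molecules of the two sides.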